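The forecaster's first thought on seeing `CO[C@H]1C=C[C@@]2(c3ccc(O)cc3)CC[N@@H+:4]([C@:7](Oc3ccccc3)(OC(C)(C)C)[O-:3])[C@H]2C1.[nH:10]1cccc[c:6]1=[O:11]>>O(C)[C@@H]1C[C@H]2[C@@](CC[N:4]2[C@@:7]([OH:3])(OC(C)(C)C)Oc2ccccc2)(c2ccc(cc2)O)C=C1.c1c[n:10][c:6]([OH:11])cc1` was that an ammonium next to an alkoxide would be very high in energy. In the substrate, N4 carries H4 and a formal positive charge, while C7 carries O3 with a formal negative charge, along with a phenoxy group and a tert-butoxy group. In the pyridone, H10 is bonded to the ring nitrogen N10, and O11 is the carbonyl oxygen on C6. In the products, the former H10 is bonded to O3, the former H4 is bonded to O11, N4 is neutral, and the ring carries a hydroxyl group on C6. The drawing shows a proton relay via 2-pyridone which converts a zwitterionic tetrahedral adduct into the neutral form. As drawn, O3-H10 and H4-O11 form, while N4-H4 and N10-H10 break.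

The forecaster reasoned that neutralising the adduct would release a great deal of energy. It expected the cost of changing the pyridone's tautomer to be small by comparison. The forecaster argued that a strongly exothermic transfer along short preformed contacts should be easy. It thought that the same contacts would stabilise the reactants, so that some barrier should remain.

For the lengths, the forecaster judged O3 to be the strongest base present, so it expected O3-H10 to be fairly short at the transition state. The other proton should be less eager to move. The forecaster reasoned that O11 would become basic only once the ring had lost H10. Even so, it expected N4-H4 to be clearly stretched beyond its normal length. It thought that O11 would pull hard on H4 and that the relay would be tight.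

Both geometries and energies were computed with OrbMol v2 (a neural network potential). Gas-phase electronic energy is meant, counted from the path's first minimum; at the reactant end the molecules lie together as a single complex. The energy balance of the step comes to a reaction energy of 0.1 kcal/mol, between the path's two minima, with the products together as one complex. At this level and between these minima, the step is about thermoneutral, not strongly exothermic as the forecaster expected. The climb itself is a 6.7 kcal/mol barrier. The blind guess of 3.0 kcal/mol for the barrier lies 3.7 kcal/mol under the calculated value. The start is one located arrangement of the partners, in one conformer, which need not be the lowest.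

Now the four bonds that change, beginning with H10. On the pyridone nitrogen, the calculation finds N10-H10 of length 1.04 Å at the reactant end and N10-H10 at 1.41 Å at the transition state. The bond that forms on the adduct oxygen appears as O3-H10 at 1.00 Å at the product end and O3-H10 at 1.11 Å at the saddle. The guess of 1.12 Å for O3-H10 is 0.01 Å longer than the calculated value.

Bond orders are Wiberg's, computed with GFN2-xTB. Around H10, the saddle point shows an O3-H10 bond order of 0.57 at the saddle point and an N10-H10 bond order of 0.29. At C7 and C6, the same structure has a C7-O3 bond order of 1.11 and an O11-C6 bond order of 1.36. Around H4, the computed values are an H4-O11 bond order of 0.24 and an N4-H4 bond order of 0.65.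

The remaining distances belong to H4. On the pyridine oxygen, the optimised structures have H4-O11 measuring 0.99 Å at the path's end and H4-O11 at 1.42 Å in the transition state. At the charged nitrogen, the calculation yields N4-H4 at 1.05 Å at the path's start and N4-H4 at 1.13 Å in the transition state. The forecast of 1.20 Å for N4-H4 is 0.07 Å longer than the calculated value. The potential was built to copy ωB97M-V/def2-TZVPD. The energy of the saddle point was lowered by three tenths of a kcal/mol, to match DFT on like steps. Electronic energies include no zero-point energy, and a hydrogen moves in this step.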